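Which bonds change in `C[C:6]#[N+:2][CH-:5]/[C:9](C)=[N:8]/c1cccnc1>>C[c:6]1[n:2][cH:5][c:9](C)[n:8]1-c1cccnc1`, and what barrier does the calculation give for this step? The reactant is an open chain of five heavy atoms in the order C6, N2, C5, C9, N8, and each of these atoms carries something of its own. At one end, C6 bears a methyl group and is joined to N2 by a triple bond. N2 carries the formal positive charge. C5, the next atom along, bears one hydrogen and the formal negative charge. C9 bears a second methyl group and is joined to N8 by a double bond. At the other end, N8 bears a pyridine ring, attached through the ring carbon meta to the ring nitrogen. C6 and N8, the two ends of the chain, share no bond in the reactant.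

As drawn, from left to right, this step is a ring closure of a C-imidoyl nitrile ylide to an imidazole.

The new bond is C6-N8. It joins the two ends of the chain, so a five-membered ring closes. Reactant and product are isomers: no atom leaves and no hydrogen moves. Written with alternating bonds, the ring of the product shows three further changes. C6-N2 drops from a triple to a double bond, C5-C9 rises to a double bond, and C9-N8 drops to a single bond. Both formal charges are gone. N8 now has three bonds to carbon, and C6 stands between the two ring nitrogens, with its methyl group still in place. N2 is the one ring atom with nothing attached beyond the ring.

The geometries come from B3LYP-D3(BJ)/def2-SVP; the barriers, electronic energies in the gas phase, count from the reactant at its lowest located minimum. From B3LYP/def2-SVP to B3LYP-D3(BJ)/def2-SVP this step's barrier goes from 2.4 kcal/mol to 1.3 kcal/mol: by -1.1 kcal/mol. The class's own record, 42 steps computed alike: a median move of -0.9 kcal/mol, eight of ten from -1.2 kcal/mol to 0.0 kcal/mol: this step lies inside that span. What to allow for on a next step of this class computed alike: 0.9 kcal/mol around the barrier at B3LYP/def2-SVP with the class's median added, as in eight of ten or more of these steps. For this step too the sum came within the allowance: 1.5 kcal/mol, 0.2 kcal/mol from its barrier at B3LYP-D3(BJ)/def2-SVP; with nothing added the two barriers lie 1.1 kcal/mol apart; this step is one of the 42 steps counted.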